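Student: For `C[C:3](O)=[C:6](C)C.N[CH:9]=[O:5]>>C[C:3]1(O)[O:5][CH:9](N)[C:6]1(C)C`, how high is the barrier, and what does the transition state look like?

Tutor: Let us begin with what a forecaster had in hand before any calculation. It could see the structures, the bonds that change, the level, the medium and the question. It could see no energy, no length and no charge.

Read the drawing the same way. Partner A is `C[C:6](C)=[C:3](C)O`, which bears C3 and C6, and partner B is `N[CH:9]=[O:5]`, which bears O5 and C9. In partner A, C3 carries a hydroxyl group and a methyl group and is double-bonded to C6, which carries two methyl groups. In partner B, C9 carries an amino group and a hydrogen and is double-bonded to O5. C6-C9 forms and C3-O5 forms, so the product holds a four-membered ring of C3, O5, C9 and C6. C3-C6 drops to a single bond, and C9-O5 drops to a single bond.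

The forecaster reasoned that a four-centre closure on a single saddle point would be strongly asynchronous. The forecaster argued that the hydroxyl group on C3 would push density onto C6, and that C9 would be the electrophilic site. It expected C6-C9 to be clearly advanced at the transition state, and it expected C3-O5 to be still long and only beginning to close. The forecaster thought that the amino group on C9 would damp that electrophilic site, and it judged that this and the four-membered ring would push the barrier up. The forecaster concluded that the transition state would be central overall.

Now the calculation. The path runs in one stage, and the saddle point has a single imaginary frequency of 726i cm-1.

Take the carbon-carbon bond. The optimised structure has C6-C9 at 1.78 Å at the transition state, against C6-C9 at 1.55 Å at the product end of the path. The blind forecast of 2.05 Å for C6-C9 at the transition state is 0.27 Å longer than the calculated value.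

On the oxygen side, the computed saddle point has C3-O5 at 2.21 Å, against C3-O5 at 1.43 Å at the product end of the path. The blind forecast of 2.45 Å for C3-O5 at the transition state is 0.24 Å longer than the calculated value.

The motion across the saddle point divides between these two contacts: of the stretching of the two forming bonds in the imaginary mode, C6-C9 makes up 61%.

To follow how far the bonds have come, we need a measure: the bond orders are of Wiberg's kind, in the IAO basis and the charges are IAO charges, at B3LYP-D3(BJ)/def2-SVP. The bond order of C6-C9 at the transition state, 0.61, is larger than that of C3-O5, 0.23. C6-C9 has covered 65% of the way to its product bond order at the transition state, and C3-O5 has covered 25% of the way to its product bond order. The two bonds drawn double in the partners show a C3-C6 bond order of 1.12 and a C9-O5 bond order of 1.22. On average the two forming bonds stand at 45% of their change in bond order. The blind forecast that the transition state would be central holds: the saddle point is central.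

The frontier orbitals of the two partners come next. The gap from the HOMO of partner B to the LUMO of partner A at B3LYP-D3(BJ)/def2-SVP, 8.1 eV, is larger than the gap from the HOMO of partner A to the LUMO of partner B at B3LYP-D3(BJ)/def2-SVP, 6.2 eV.

Now the energies: what follows is electronic energy at M06-2X/def2-TZVP on geometries from B3LYP-D3(BJ)/def2-SVP in the gas phase wherever nothing else is named, with each barrier counted from the complex of the two partners. Bending each partner into its saddle-point shape has a price, and the electronic distortion energy of partner A at B3LYP-D3(BJ)/def2-SVP in the gas phase, 17.4 kcal/mol, is smaller than that of partner B, 31.0 kcal/mol. The 17.4 kcal/mol of electronic energy to distort partner A, the 31.0 kcal/mol of electronic energy to distort partner B and the electronic interaction energy of -5.6 kcal/mol between them add up to the barrier of 42.8 kcal/mol in electronic energy above the separated molecules at B3LYP-D3(BJ)/def2-SVP in the gas phase.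

The far end of the path comes with a reaction energy in electronic energy between the minima at the two ends of the path at M06-2X/def2-TZVP//B3LYP-D3(BJ)/def2-SVP in the gas phase that comes to 4.6 kcal/mol. For the climb to the saddle point, the calculation gives a barrier in electronic energy above the complex of the two partners at M06-2X/def2-TZVP//B3LYP-D3(BJ)/def2-SVP in the gas phase that comes to 53.7 kcal/mol. The blind forecast of 39.0 kcal/mol for the barrier in electronic energy above the complex of the two partners at M06-2X/def2-TZVP//B3LYP-D3(BJ)/def2-SVP in the gas phase lies 14.7 kcal/mol under the calculated value.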